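`o1[cH:4][cH:2][cH:9][cH:1]1.C[C:6](c1ccc(OC(F)(F)F)cc1)=[S:7]`

Which bonds have to be made and broken at C4, C1, C6 and S7 in `o1[cH:4][cH:2][cH:9][cH:1]1.C[C:6](c1ccc(OC(F)(F)F)cc1)=[S:7]>>C[C@:6]1(c2ccc(OC(F)(F)F)cc2)[C@@H:4]2O[C@@H:1]([CH:9]=[CH:2]2)[S:7]1`?

The step drawn here, read from left to right, is a hetero-Diels-Alder reaction of a diene with a thiocarbonyl compound.

What are the two molecules on the left? The diene `[cH:9]1[cH:2][cH:4]o[cH:1]1` is furan, a five-membered ring of one oxygen and four carbons with two double bonds. C4 and C1 are the two ring carbons bonded to the oxygen, and C2 and C9 lie between them on the far side of the ring. The thiocarbonyl compound `C[C:6](=[S:7])c1ccc(OC(F)(F)F)cc1` has its carbon-sulfur double bond between C6 and S7.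

What stands at the reacting atoms? C4 and C1 each bear one hydrogen. C6 bears a methyl group and a phenyl ring, and that ring has a trifluoromethoxy group para to C6. S7 bears no substituent.

What stands on the right? The product `C[C@@:6]1(c2ccc(OC(F)(F)F)cc2)[S:7][C@@H:1]2[CH:9]=[CH:2][C@H:4]1O2` is one molecule with two rings sharing the ring oxygen's bridge. Two bonds form, C4-C6 and C1-S7. The new six-membered ring runs through C4, C2, C9, C1, S7 and C6, and the oxygen bridges C4 and C1 across it.

What becomes of the double bonds? No bond breaks outright. C6-S7 drops to a single bond. C4-C2 and C9-C1 drop to single bonds. C2-C9 rises to a double bond. C6, C4 and C1 are stereocentres in the product as drawn.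

The level is B3LYP-D3(BJ)/def2-SVP in the gas phase, for geometries and harmonic frequencies too; both reaction energies are differences between the separate, relaxed molecules of the two sides, product side less reactant side; the class is one in which two molecules become one.

In electronic energy the reaction energy is -3.7 kcal/mol, with zero-point energy -1.1 kcal/mol: this step's correction comes to +2.6 kcal/mol.

Every vibration keeps some energy even at absolute zero, its zero-point energy, and the correction is the change of that energy; where two molecules join, part of their translation and rotation turns into new vibrations, which add to the product side's zero-point energy.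

Whatever the class, over 30,156 computed steps in which two molecules become one, the largest with 28 non-hydrogen atoms, the median correction is +4.5 kcal/mol, four in five from +3.4 kcal/mol to +5.6 kcal/mol; a step of an unknown class can go by the rule by the count of molecules: add 4.5 kcal/mol to its electronic reaction energy, with a margin of 1.1 kcal/mol. That margin comes from the classes counted, most of them cycloadditions, and holds less often outside them.

Counting this class alone, 160 steps give a median correction of +3.9 kcal/mol, four in five between +3.1 kcal/mol and +4.7 kcal/mol; this step's own correction lies under that range.

The reaction energy with zero-point energy of a further step of this class is estimated as its electronic reaction energy plus 3.9 kcal/mol, the margin being 0.8 kcal/mol, and at least four in five of the counted corrections lie that near the median; neither margin says how accurate a reaction energy is at this level: each measures the spread of the correction.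

This step by the count of molecules: 0.8 kcal/mol, against -1.1 kcal/mol from the calculation, a gap of 1.9 kcal/mol, outside the count's margin of 1.1 kcal/mol.

Worked with the class's median, -3.7 kcal/mol plus 3.9 kcal/mol comes to 0.2 kcal/mol, which lies 1.3 kcal/mol from the computed -1.1 kcal/mol, outside the class's margin of 0.8 kcal/mol; of the two the class's rule lands nearer.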